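The groups at the reacting atoms can be read off the reaction as drawn: `[CH3:1][OH:6].CC(C)(c1cccc(Cl)c1)[CH:7]=[O:9]>>[CH2:1]=[O:6].CC(C)(c1cccc(Cl)c1)[CH2:7][OH:9]`. The step drawn here, read from left to right, is an uncatalysed transfer of two hydrogens from an alcohol to a carbonyl group. The alcohol is methanol, `[CH3:1][OH:6]`. Its carbon C1 bears three hydrogens, H1 among them, and the hydroxyl oxygen O6, which in turn bears H6; O6 is the one atom other than hydrogen on C1. The carbonyl partner, `CC(C)([CH:7]=[O:9])c1cccc(Cl)c1`, is an aldehyde. Its carbon C7 bears one hydrogen, is doubly bonded to O9, and is joined to a quaternary carbon. That quaternary carbon carries two methyl groups and a phenyl ring, and the ring has a chlorine atom meta to the point of attachment. O9 is bonded to C7 alone. The methyl groups, the ring and the chlorine atom hold none of the bonds that change. On the methanol side, the H1-C1 bond breaks and the O6-H6 bond breaks. On the aldehyde side, H1-C7 is a new bond and H6-O9 is a new bond. The hydrogen on carbon thus passes from carbon to carbon, and the hydroxyl hydrogen passes from oxygen to oxygen. C1-O6 rises to a double bond, and C7-O9 drops to a single bond. Two molecules stand on the right: formaldehyde, `[CH2:1]=[O:6]`, whose C1 bears two hydrogens, and a primary alcohol, `CC(C)([CH2:7][OH:9])c1cccc(Cl)c1`, whose C7 now bears two hydrogens and whose O9 now bears a hydrogen. The geometries come from B3LYP-D3(BJ)/def2-SVP; the barriers, electronic energies in the gas phase, count from the separated molecules. From B3LYP-D3(BJ)/def2-SVP to ωB97M-V/def2-TZVP this step's barrier goes from 21.5 kcal/mol to 30.5 kcal/mol: by +9.0 kcal/mol. Over 38 steps of the class, computed alike, that change has a median of +9.0 kcal/mol; its middle eight tenths run from +8.6 kcal/mol to +10.0 kcal/mol: this step lies inside that span. Add the class's median to a barrier at B3LYP-D3(BJ)/def2-SVP: in eight of ten or more of these steps the sum lay within 1.0 kcal/mol of the barrier at ωB97M-V/def2-TZVP; on a next step of the class allow for as much. On this step itself 21.5 kcal/mol with the median added gives 30.5 kcal/mol, 0.0 kcal/mol from the 30.5 kcal/mol at ωB97M-V/def2-TZVP: within that allowance.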